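The reaction `COC(OC)[C:7](=[O:6])[CH:10]=[C:2]=[O:9].FC(F)(F)[CH:3]=[O:8]>>COC(OC)[C:7]1=[CH:10][C:2](=[O:9])[O:8][C@H:3](C(F)(F)F)[O:6]1` has to make two bonds, O6-C3 and C2-O8, and no atom pair loses its connection. The step drawn here, read from left to right, is a [4+2] cycloaddition of an alpha-oxoketene with a carbonyl compound to a 1,3-dioxin-4-one. The left-hand partner, `COC(OC)[C:7](=[O:6])[CH:10]=[C:2]=[O:9]`, offers a chain of four reacting atoms: O6, C7, C10 and C2. O6 is the oxygen of a ketone whose carbon C7 carries a dimethoxymethyl group, a carbon bearing one hydrogen and two methoxy groups. C7 is singly bonded to C10, a carbon with one hydrogen, and C10 is doubly bonded to the ketene carbon C2, which also carries O9 by a double bond. The other partner, `[O:8]=[CH:3]C(F)(F)F`, is trifluoroacetaldehyde: its carbonyl carbon C3 bears one hydrogen and a trifluoromethyl group, and its carbonyl oxygen is O8. The ketone oxygen O6 bonds to the aldehyde carbon C3, and the aldehyde oxygen O8 bonds to the ketene carbon C2. The remaining changes lie in drawn bonds: C7-C10 rises to a double bond, while O6-C7, C10-C2 and C3-O8 each drop to a single bond. The product `COC(OC)[C:7]1=[CH:10][C:2](=[O:9])[O:8][C@H:3](C(F)(F)F)[O:6]1` holds a new six-membered ring of O6, C7, C10, C2, O8 and C3. In it, C3 is a stereocentre bearing two ring oxygens, one hydrogen and the trifluoromethyl group, C2 is a ring carbonyl carbon with O9 on it, and C7, bearing the dimethoxymethyl group, is the ring alkene carbon joined to O6. Counted from the complex of the two partners: electronic energies, gas phase, geometries from B3LYP-D3(BJ)/def2-SVP throughout. From the separated molecules this step's barrier at M06-2X/def2-TZVP reads 3.9 kcal/mol; they first bind to a complex 6.3 kcal/mol below them, and from that complex the barriers here are counted. The barrier of this step: 10.2 kcal/mol at M06-2X/def2-TZVP; 8.8 kcal/mol at ωB97M-V/def2-TZVP; the move, -1.4 kcal/mol. The class's own record, 248 steps computed alike: a median move of -1.1 kcal/mol, eight of ten from -1.5 kcal/mol to -0.7 kcal/mol: this step lies inside that span. The barrier at M06-2X/def2-TZVP with the class's median added came within 0.4 kcal/mol of the barrier at ωB97M-V/def2-TZVP in eight of ten or more of these steps: allow for as much on a next step of the class. For this step the sum is 9.1 kcal/mol and the barrier at ωB97M-V/def2-TZVP 8.8 kcal/mol: 0.3 kcal/mol apart, within the allowance; with nothing added the two barriers lie 1.4 kcal/mol apart; this step is itself among the 248 steps counted.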